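Cyanomethyl member: `Cl[C:6]#[N+:8][N-:3]c1ccccc1.N#CC[CH:5]=[CH2:7]>>N#CC[C@H:5]1[C:6](Cl)=[N:8][N:3](c2ccccc2)[CH2:7]1`. Methyl member: `Cl[C:6]#[N+:8][N-:3]c1ccccc1.C[CH:5]=[CH2:7]>>C[C@H:5]1[C:6](Cl)=[N:8][N:3](c2ccccc2)[CH2:7]1`.

The two reactions drawn here belong to one class: read from left to right, each is a 1,3-dipolar cycloaddition of a nitrile imine to an alkene.

One group differs between the two structures: C5 carries a cyanomethyl group in the cyanomethyl member, a methylene with a cyano group on it, and a methyl group in the methyl member. C5 is an alkene carbon and one of the reacting atoms, so the changed group sits directly on an atom that takes on a new bond.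

The nitrile imine is the same molecule in both reactions. Its carbon, C6, bears a chlorine and is drawn triple-bonded to N8, which has a formal positive charge. N8 is bonded to N3, which has a formal negative charge and bears a phenyl ring. The alkene in the cyanomethyl member is a terminal alkene whose side chain ends in the cyano group; the alkene in the methyl member is propene. In each, C5 is the substituted alkene carbon and C7 is the methylene end.

Two bonds form in both reactions: C6-C5 and N3-C7. No bond breaks as drawn. C5-C7 drops to a single bond. The triple bond of the nitrile imine is drawn as a double bond in the product, and both formal charges are gone.

Each product is a five-membered ring of two nitrogens and three carbons. Going round from N3 with its phenyl ring, the ring runs through N8, then C6 with its chlorine, then C5 with the varied group, then C7, and back to N3. C5 is drawn as a stereocentre in both products.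

The geometries come from B3LYP-D3(BJ)/def2-SVP for both levels; for either member a barrier is the height above the separated molecules; which barrier is the lower is said only for gaps over 1.0 kcal/mol; every barrier below is an electronic energy in the gas phase.

At M06-2X/def2-TZVP one finds a barrier of 4.1 kcal/mol for the cyanomethyl member and of 5.7 kcal/mol for the methyl member; the cyanomethyl member's is the lower by 1.6 kcal/mol.

The barriers at ωB97M-V/def2-TZVP are 2.3 kcal/mol for the cyanomethyl member and 4.2 kcal/mol for the methyl member: the cyanomethyl member has the lower barrier, by 1.9 kcal/mol.

The barriers move by -1.8 kcal/mol for the cyanomethyl member and by -1.5 kcal/mol for the methyl member between M06-2X/def2-TZVP and ωB97M-V/def2-TZVP; the methyl member's barrier less the cyanomethyl member's makes a gap of +1.6 kcal/mol before the change and of +1.9 kcal/mol after, a move of 0.3 kcal/mol.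

Over 115 counted pairs, made of 134 reactions of this class, barriers move by 1.4 kcal/mol in the median, gaps by 0.2 kcal/mol, each taken without its sign; in eight of ten pairs the gap moves by 0.4 kcal/mol at most; the order that is called at M06-2X/def2-TZVP, in 83 pairs, stands at ωB97M-V/def2-TZVP in 81, is turned round in none and is too close to call in 2; this pair is among those counted.

Turning to a further pair of the class, carry the gap over from M06-2X/def2-TZVP to ωB97M-V/def2-TZVP unchanged and allow 0.4 kcal/mol, which covers eight cases of ten; a single barrier is another matter: its median move, 1.4 kcal/mol, is at least twice the gap's, 0.2 kcal/mol; none of these numbers says how accurate either level is.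

For this pair the gap's move is 0.3 kcal/mol: within the 0.4 kcal/mol that covers eight cases of ten; and the order stands: the lower barrier is the cyanomethyl member's at M06-2X/def2-TZVP and at ωB97M-V/def2-TZVP.

How often such an estimate holds was counted on some computed cases of the class; for further cases it may hold less often.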